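`CO[c:9]1o[cH:1][cH:7][cH:6]1.c1cc(C[CH:3]=[O:2])co1`

A methoxy group sits on C9 of one furan ring, next to the ring oxygen, and C1 is the unsubstituted carbon on the other side of that oxygen. The second molecule is an aldehyde: C3 is double bonded to O2 and carries a methylene group joined to another furan ring. The step as drawn is `CO[c:9]1o[cH:1][cH:7][cH:6]1.c1cc(C[CH:3]=[O:2])co1>>CO[C@:9]12O[C@H:1]([CH:7]=[CH:6]1)[C@@H:3](Cc1ccoc1)[O:2]2`.

As drawn, from left to right, this step is a hetero-Diels-Alder reaction of a diene with a heterodienophile.

Which bonds change? Two bonds form, C1-C3 and C9-O2. C3-O2 drops to a single bond, C1-C7 and C6-C9 drop to single bonds, and C7-C6 rises to a double bond. The reacting atoms form a ring of six atoms at the exo transition state.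

What should the structures lead one to anticipate? The forecaster reasoned that the methoxy group would push electron density through the ring and make C1 the nucleophilic end. It reasoned that C1 would attack C3 and leave positive character on C9. The forecaster thought that the methoxy oxygen would stabilise that charge. It expected a typical barrier for a polar cycloaddition onto a furan ring. The forecaster reasoned that forming two sigma bonds would be favourable. It thought that giving up the intact furan ring and the strong carbonyl pi bond would work against that gain. It concluded that the reaction should release energy on balance.

How high is the barrier?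

Unless something else is named, an energy here is an electronic energy at ωB97M-V/def2-TZVP on geometries from B3LYP-D3(BJ)/def2-SVP in the gas phase and a barrier is counted from the separated molecules. The calculation finds a 14.4 kcal/mol barrier in electronic energy above the separated molecules at ωB97M-V/def2-TZVP//B3LYP-D3(BJ)/def2-SVP in the gas phase. The blind forecast of 25.0 kcal/mol for the barrier in electronic energy above the separated molecules at ωB97M-V/def2-TZVP//B3LYP-D3(BJ)/def2-SVP in the gas phase came out 10.6 kcal/mol too high.

What do the other kinds of energy make of the same saddle point?

Zero-point energy is the vibrational energy that a molecule keeps even at absolute zero. Including it gives a 16.2 kcal/mol barrier in electronic energy with zero-point energy above the separated molecules at ωB97M-V/def2-TZVP//B3LYP-D3(BJ)/def2-SVP in the gas phase. Enthalpy comes next, with a 15.3 kcal/mol barrier in enthalpy above the separated molecules at ωB97M-V/def2-TZVP//B3LYP-D3(BJ)/def2-SVP in the gas phase. Free energy brings a 30.3 kcal/mol barrier in free energy (harmonic, 1 atm) above the separated molecules at ωB97M-V/def2-TZVP//B3LYP-D3(BJ)/def2-SVP in the gas phase. The treatment of the low modes gives a 30.6 kcal/mol barrier in free energy (low modes after Grimme, 1 atm) above the separated molecules at ωB97M-V/def2-TZVP//B3LYP-D3(BJ)/def2-SVP in the gas phase. The standard state gives a 28.4 kcal/mol barrier in free energy (harmonic, 1 M) above the separated molecules at ωB97M-V/def2-TZVP//B3LYP-D3(BJ)/def2-SVP in the gas phase. With both choices made, the step has a 28.8 kcal/mol barrier in free energy (low modes after Grimme, 1 M) above the separated molecules at ωB97M-V/def2-TZVP//B3LYP-D3(BJ)/def2-SVP in the gas phase.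

What do other levels give on the same geometries?

On the geometries optimised at B3LYP-D3(BJ)/def2-SVP, the saddle point's and those of the minima on both sides, the barrier in electronic energy above the separated molecules in the gas phase comes to 11.9 kcal/mol at B3LYP-D3(BJ)/def2-SVP, 16.0 kcal/mol at B3LYP-D3(BJ)/def2-TZVP, 14.4 kcal/mol at M06-2X/6-311+G(d,p), 15.1 kcal/mol at ωB97X-D/6-311+G(d,p) and 14.4 kcal/mol at ωB97M-V/def2-TZVP. Exchanging the basis set alone: with B3LYP-D3(BJ)/def2-SVP as the reference, B3LYP-D3(BJ)/def2-TZVP//B3LYP-D3(BJ)/def2-SVP gives a barrier, counted from the separated molecules, that is 4.1 kcal/mol higher, in electronic energy in the gas phase. One further functional brings its own shift: with B3LYP-D3(BJ)/def2-SVP as the reference, M06-2X/6-311+G(d,p)//B3LYP-D3(BJ)/def2-SVP gives a barrier, counted from the separated molecules, that is 2.5 kcal/mol higher, in electronic energy in the gas phase. Another functional stands beside it: with B3LYP-D3(BJ)/def2-SVP as the reference, ωB97X-D/6-311+G(d,p)//B3LYP-D3(BJ)/def2-SVP gives a barrier, counted from the separated molecules, that is 3.2 kcal/mol higher, in electronic energy in the gas phase.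

What does a continuum around the molecules do? Three continuum models speak to this. At B3LYP-D3(BJ)/def2-SVP, in electronic energy, a conductor-like polarizable continuum model of toluene in place of the gas phase moves the barrier, counted from the separated molecules, by 0.7 kcal/mol: the two values count as about the same. The other two belong to one solvent. At B3LYP-D3(BJ)/def2-SVP, in electronic energy, a conductor-like polarizable continuum model of acetonitrile in place of the gas phase raises the barrier, counted from the separated molecules, by 1.3 kcal/mol. At B3LYP-D3(BJ)/def2-SVP, in electronic energy, the SMD (solvation model based on density) continuum model of acetonitrile in place of the gas phase raises the barrier, counted from the separated molecules, by 1.5 kcal/mol.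

Where does the step lead?

The path ends with a -3.6 kcal/mol reaction energy in electronic energy between the minima at the two ends of the path at ωB97M-V/def2-TZVP//B3LYP-D3(BJ)/def2-SVP in the gas phase. The geometry's own level returns a 3.6 kcal/mol reaction energy in electronic energy between the minima at the two ends of the path at B3LYP-D3(BJ)/def2-SVP in the gas phase. The step also carries a -7.6 kcal/mol reaction energy in electronic energy between the separate, relaxed molecules of the two sides at ωB97M-V/def2-TZVP//B3LYP-D3(BJ)/def2-SVP in the gas phase. The blind forecast of -6.0 kcal/mol for the reaction energy in electronic energy between the separate, relaxed molecules of the two sides at ωB97M-V/def2-TZVP//B3LYP-D3(BJ)/def2-SVP in the gas phase came out 1.6 kcal/mol too high, which counts as a hit.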